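In `C[O:8][C@:5](C)(N)[C@H:3](C)[OH:2]>>C[O:8][C@H:3](C)[C@:5](C)(N)[OH:2]` the bonds to make are C5-O2 and C3-O8, and the bonds to break are C5-O8 and C3-O2. The class of this step gathers steps that start from one molecule, drawn from two public data sets and recomputed at one level, in each of which, as here, two carbon-oxygen bonds form and two carbon-oxygen bonds break. Membership goes by the changing bonds and by which of them share an atom, not by what else the molecule bears; the largest member has 9 non-hydrogen atoms. The reactant is one neutral open-chain molecule, a two-carbon backbone with a stereocentre at each of C5 and C3 and no ring in its drawing. C5 bears four non-hydrogen groups: the methoxy group through O8, a methyl group, an amino group and C3. C3 bears a hydrogen, a methyl group and the hydroxyl group through O2, besides its bond to C5. O2 carries a hydrogen and O8 a methyl group as their one further substituent each. The reacting atoms are C3, C5, O2 and O8, two carbons and two oxygens, and at the saddle point they form a ring of four atoms. In the product, C5 bears the hydroxyl group alongside its amino and methyl groups, and C3 bears the methoxy group alongside its hydrogen and methyl group. The two barriers are taken from the minimum at the reactant end of the path; one level serves throughout, B3LYP-D3(BJ)/def2-SVP in the gas phase, for geometries and harmonic frequencies too; in this class one molecule passes through the saddle point. At absolute zero the vibrations still hold energy, the zero-point energy; its change up to the saddle point corrects the electronic barrier. A correction of -3.4 kcal/mol leads from this step's barrier of 68.7 kcal/mol in electronic energy to 65.3 kcal/mol with zero-point energy. Four in five of 127 counted steps of the class show a correction from -4.2 kcal/mol to -2.8 kcal/mol, median -3.4 kcal/mol; this step's correction lies inside that range. With only the electronic barrier of a further step in hand: take off 3.4 kcal/mol, keep 0.8 kcal/mol as margin; at least four of five counted steps lay inside. On this step the rule predicts 65.3 kcal/mol, the calculation finds 65.3 kcal/mol, 0.0 kcal/mol away, inside the margin.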